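`COCc1cccc([C:1]#[N+:4][S-:7])c1.C[CH:5]=[CH2:3]`

Notes to self, for when I come back to this step. Start with the groups. The benzene ring carries a methoxymethyl group meta to C1, and C1 sits directly on that ring. From C1 the chain runs on to N4, which bears the positive formal charge, and ends at S7, which bears the negative one. The alkene partner has a methyl group on C5, while C3 is its bare methylene end. Reaction as drawn: `COCc1cccc([C:1]#[N+:4][S-:7])c1.C[CH:5]=[CH2:3]>>COCc1cccc([C:1]2=[N:4][S:7][CH2:3][C@H:5]2C)c1`.

As drawn, from left to right, this step is a 1,3-dipolar cycloaddition of a nitrile sulfide to an alkene.

Reading the product: C1-C5 forms and S7-C3 forms, so the carbon with the methyl group ends up on C1 and the methylene end ends up on sulfur. C5-C3 drops to a single bond. The triple bond drawn between C1 and N4 appears as a double bond in the product, which has a five-membered ring of C1, N4, S7, C3 and C5.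

The saddle point and the minima on both sides were optimised at B3LYP-D3(BJ)/def2-SVP. Every other level here is a single point on those geometries. How high is the barrier, what is the reaction energy, and how far do these numbers differ from level to level?

Barriers are counted from the separated molecules; unless something else is named they are given in electronic energy, in the gas phase, at B3LYP-D3(BJ)/def2-SVP. The calculation gives a 5.8 kcal/mol barrier in electronic energy above the separated molecules at B3LYP-D3(BJ)/def2-SVP in the gas phase. Its partner for the whole step is a -44.2 kcal/mol reaction energy in electronic energy between the separate, relaxed molecules of the two sides at B3LYP-D3(BJ)/def2-SVP in the gas phase.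

Now the other levels, taking the functional side and then the basis sets. On these geometries the computed barrier is a 15.0 kcal/mol barrier in electronic energy above the separated molecules at B3LYP/6-31G(d)//B3LYP-D3(BJ)/def2-SVP in the gas phase. For the whole step the entry is a -36.1 kcal/mol reaction energy in electronic energy between the separate, relaxed molecules of the two sides at B3LYP/6-31G(d)//B3LYP-D3(BJ)/def2-SVP in the gas phase. Against the geometry's own level, in electronic energy in the gas phase, the change from B3LYP-D3(BJ)/def2-SVP to B3LYP/6-31G(d)//B3LYP-D3(BJ)/def2-SVP raises the barrier, counted from the separated molecules, by 9.3 kcal/mol.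

Next comes a 5.7 kcal/mol barrier in electronic energy above the separated molecules at B3LYP-D3(BJ)/6-31G(d)//B3LYP-D3(BJ)/def2-SVP in the gas phase, paired with a -45.4 kcal/mol reaction energy in electronic energy between the separate, relaxed molecules of the two sides at B3LYP-D3(BJ)/6-31G(d)//B3LYP-D3(BJ)/def2-SVP in the gas phase. In electronic energy in the gas phase, the change from B3LYP-D3(BJ)/def2-SVP to B3LYP-D3(BJ)/6-31G(d)//B3LYP-D3(BJ)/def2-SVP moves the barrier, counted from the separated molecules, by 0.1 kcal/mol, which counts as about the same.

Then the step has an 8.3 kcal/mol barrier in electronic energy above the separated molecules at B3LYP-D3(BJ)/def2-TZVP//B3LYP-D3(BJ)/def2-SVP in the gas phase, paired with a -40.7 kcal/mol reaction energy in electronic energy between the separate, relaxed molecules of the two sides at B3LYP-D3(BJ)/def2-TZVP//B3LYP-D3(BJ)/def2-SVP in the gas phase. In electronic energy in the gas phase, the change from B3LYP-D3(BJ)/def2-SVP to B3LYP-D3(BJ)/def2-TZVP//B3LYP-D3(BJ)/def2-SVP raises the barrier, counted from the separated molecules, by 2.5 kcal/mol.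

Last, the saddle point stands at a 5.1 kcal/mol barrier in electronic energy above the separated molecules at PBE0-D3(BJ)/def2-SVP//B3LYP-D3(BJ)/def2-SVP in the gas phase, paired with a -53.4 kcal/mol reaction energy in electronic energy between the separate, relaxed molecules of the two sides at PBE0-D3(BJ)/def2-SVP//B3LYP-D3(BJ)/def2-SVP in the gas phase. In electronic energy in the gas phase, the change from B3LYP-D3(BJ)/def2-SVP to PBE0-D3(BJ)/def2-SVP//B3LYP-D3(BJ)/def2-SVP moves the barrier, counted from the separated molecules, by 0.7 kcal/mol, which counts as about the same. Outside that comparison, ωB97M-V/def2-TZVP, which benchmarks usually find more accurate, gives this step a reaction energy of -52.1 kcal/mol on the same geometries. ωB97M-V/def2-TZVP also gives this step a barrier of 10.2 kcal/mol, though there it is not clearly the better level.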